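When this nitrone meets this alkyne, which alkyne carbon ends up on the oxygen, and how high is the barrier each way?

Let us begin with what the drawings show. The nitrone is `c1ccc([N+:4](=[CH2:9])[O-:3])cc1`. Its carbon end, C9, carries only two hydrogens, N4 bears a phenyl ring and a formal positive charge, and O3 bears a formal negative charge. The alkyne is `Fc1c(F)c(F)c([C:8]#[CH:6])c(F)c1F`. All of its substitution sits on C8, which holds the pentafluorophenyl ring, while C6 carries a single hydrogen. The nitrone therefore has two different ends, and so does the alkyne, which gives two ways of joining them.

One way is the substituted carbon at oxygen path, drawn as `c1ccc([N+:4](=[CH2:9])[O-:3])cc1.Fc1c(F)c(F)c([C:8]#[CH:6])c(F)c1F>>Fc1c(F)c(F)c([C:8]2=[CH:6][CH2:9][N:4](c3ccccc3)[O:3]2)c(F)c1F`. Here C9-C6 and O3-C8 form, and the product `Fc1c(F)c(F)c([C:8]2=[CH:6][CH2:9][N:4](c3ccccc3)[O:3]2)c(F)c1F` has the pentafluorophenyl ring on the carbon bonded to O3. The other way is the substituted carbon at carbon path, drawn as `c1ccc([N+:4](=[CH2:9])[O-:3])cc1.Fc1c(F)c(F)c([C:8]#[CH:6])c(F)c1F>>Fc1c(F)c(F)c([C:8]2=[CH:6][O:3][N:4](c3ccccc3)[CH2:9]2)c(F)c1F`. Here C9-C8 and O3-C6 form, and the product `Fc1c(F)c(F)c([C:8]2=[CH:6][O:3][N:4](c3ccccc3)[CH2:9]2)c(F)c1F` has the ring on the carbon bonded to C9. On both paths C9-N4 drops to a single bond, and the triple bond between C6 and C8 becomes a double bond. In each transition state the reacting atoms form a ring of five atoms.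

What might one expect from the structures alone? The forecaster reasoned that the nitrone would accept electron density from the alkyne, with C9 as the more accepting end and C6 carrying the larger orbital amplitude. That pairing would join C9 to C6 and place oxygen on the substituted carbon. The forecaster thought that the pentafluorophenyl ring would strengthen the reverse pairing, and that this would narrow the preference rather than overturn it. The forecaster also thought that the aryl-bearing carbon should sit more comfortably next to oxygen, in the mistaken belief that this takes it away from the nitrogen and its phenyl ring; it is the same number of bonds from N4 in both products. The forecaster expected that the substituted carbon at oxygen path would have the lower barrier.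

The setting, unless another is named: electronic energy, ωB97M-V/def2-TZVP//B3LYP-D3(BJ)/def2-SVP, the gas phase, with a barrier measured from the separated molecules. Now the two barriers: the blind forecast that the substituted carbon at oxygen path would have the lower barrier does not hold: the barrier in electronic energy above the separated molecules at ωB97M-V/def2-TZVP//B3LYP-D3(BJ)/def2-SVP in the gas phase on the substituted carbon at carbon path, 8.6 kcal/mol, and that on the substituted carbon at oxygen path, 7.8 kcal/mol, are about the same. The barrier in electronic energy above the separated molecules at ωB97M-V/def2-TZVP//B3LYP-D3(BJ)/def2-SVP in the gas phase of the substituted carbon at oxygen path and that of the substituted carbon at carbon path lie 0.8 kcal/mol apart, which counts as about the same. The substituted carbon at oxygen path and the substituted carbon at carbon path lie too close to name a winner.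

Let us look inside the two transition states. Charges are IAO charges and bond orders are Wiberg bond orders in the IAO basis, at B3LYP-D3(BJ)/def2-SVP. They share one feature: the transition state is early in both paths. The two paths are about the same in the mean share of their change in bond order that the two forming bonds have made and the charge on C9, all at the transition state.

The two part company in the balance between their forming bonds. The synchronicity at the transition state of the substituted carbon at oxygen path, 0.67, is smaller than that at the transition state of the substituted carbon at carbon path, 0.95. Bond by bond, O3-C6 and C9-C8 are about equally far along at the transition state of the substituted carbon at carbon path, and C9-C6 is further along than O3-C8 at the transition state of the substituted carbon at oxygen path.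

Next, the atoms that receive the new bonds. The charge on O3 at the transition state of the substituted carbon at carbon path, -0.42 e, is more positive than that at the transition state of the substituted carbon at oxygen path, -0.45 e. The alkyne carbons carry a charge of -0.20 e on C6 at the transition state of the substituted carbon at oxygen path and a charge of 0.00 e on C8. On the other path the same two atoms, in the same order, carry a charge of -0.10 e on C6 at the transition state of the substituted carbon at carbon path and a charge of -0.11 e on C8.

Now the products. The reaction energy in electronic energy between the separate, relaxed molecules of the two sides at ωB97M-V/def2-TZVP//B3LYP-D3(BJ)/def2-SVP in the gas phase on the substituted carbon at carbon path, -55.0 kcal/mol, is lower than that on the substituted carbon at oxygen path, -53.4 kcal/mol.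

Finally, the barrier in electronic energy above the separated molecules at B3LYP-D3(BJ)/def2-SVP in the gas phase on the substituted carbon at oxygen path, 1.0 kcal/mol, is lower than that on the substituted carbon at carbon path, 3.6 kcal/mol.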